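Look at the bonds that have to be made and broken in `C[O:6][C:4][CH2:2]C(F)(F)F>>C[O:6]/[CH:4]=[CH:2]\C(F)(F)F`: H2-C4 forms, H2-C2 breaks, and C2-C4 rises to a double bond. In plain terms, one hydrogen, H2, travels from C2 to its neighbour C4. Now read the reactant with care. C4 carries two bonds only, one to O6 and one to C2. C2 holds H2, a second hydrogen and the trifluoromethyl group.

Now make one change. Swap the trifluoromethyl group for a fluoro group, and the reactant `C[O:6][C:4][CH2:2]C(F)(F)F` becomes `C[O:6][C:4][CH2:2]F`. Everything else stays as it was. Where does the change sit? Directly on C2, the atom whose bond to H2 breaks.

That leaves you with three open questions. How high is the barrier in each member? What charges sit on the reacting atoms at the transition state? And where does each step end?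

Start with the barrier. Barriers are counted from the minimum at the reactant end of the path; unless something else is named they are given in electronic energy, in the gas phase, at ωB97M-V/def2-TZVP//B3LYP-D3(BJ)/def2-SVP. In the calculation, going from the fluoro member to the trifluoromethyl member raises the barrier in electronic energy above the minimum at the reactant end of the path at ωB97M-V/def2-TZVP//B3LYP-D3(BJ)/def2-SVP in the gas phase by 5.3 kcal/mol, from 19.4 kcal/mol to 24.7 kcal/mol.

Now turn to the two transition states. Bond orders are Wiberg bond orders in the IAO basis and charges are IAO charges, at B3LYP-D3(BJ)/def2-SVP. How far have H2-C2 and H2-C4 come in each member, and how evenly? Here the two members are about the same in the mean share of their change in bond order that the two forming and breaking bonds have made and the synchronicity, all at the transition state, and the transition state is central in both members.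

So spend your attention on the atoms. The group sits on C2, and H2-C2 is the bond that breaks. What charge does C2 carry at the saddle point? The charge on C2 at the transition state of the trifluoromethyl member, -0.29 e, is more negative than that at the transition state of the fluoro member, 0.05 e. Next, take the hydrogen in transit. What about H2 itself? The charge on H2 at the transition state of the trifluoromethyl member, 0.25 e, is more positive than that at the transition state of the fluoro member, 0.22 e. And the receiving carbon, the one that began with two bonds? The charge on C4 at the transition state of the trifluoromethyl member, -0.06 e, is more positive than that at the transition state of the fluoro member, -0.09 e.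

Where does each step end? The trifluoromethyl member arrives at `C[O:6]/[CH:4]=[CH:2]\C(F)(F)F` and the fluoro member at `C[O:6]/[CH:4]=[CH:2]\F`, each with C2-C4 drawn as a double bond. For the whole step, the reaction energy in electronic energy between the minima at the two ends of the path at ωB97M-V/def2-TZVP//B3LYP-D3(BJ)/def2-SVP in the gas phase for the trifluoromethyl member, -49.1 kcal/mol, is lower than that for the fluoro member, -42.9 kcal/mol.

One further pair of barriers remains for you to set beside the two you have already met, and the comparison is yours to make. The fluoro member has an 18.3 kcal/mol barrier in electronic energy above the minimum at the reactant end of the path at B3LYP-D3(BJ)/def2-SVP in the gas phase for the fluoro member. The trifluoromethyl member has a 23.1 kcal/mol barrier in electronic energy above the minimum at the reactant end of the path at B3LYP-D3(BJ)/def2-SVP in the gas phase for the trifluoromethyl member.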